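`COc1cc(C)[n:7][c:2]([N:4]=[N+:1]=[N-:8])c1`

N7-N8 has to be made, and no bond is drawn as breaking. Here is the step as drawn: `COc1cc(C)[n:7][c:2]([N:4]=[N+:1]=[N-:8])c1>>COc1cc(C)[n:7]2[c:2](c1)[n:4][n:1][n:8]2`. As drawn, from left to right, this step is an azide-tetrazole ring closure.

Reading the left side atom by atom. N7 is the ring nitrogen. C2 is its neighbour in the ring and carries the azide chain: N4 sits on C2, then comes N1, then N8 at the open end of the chain. N1 carries the formal plus charge and N8 the formal minus charge. Two further groups stand on the ring. The methyl group sits on the other ring carbon next to N7, and the methoxy group sits across the ring from N7.

Now the right side. Joining N8 to N7 closes a ring through C2, N4 and N1. The product has a five-membered ring fused to the six-membered ring. C2-N4 and N1-N8 also need a look. On the left C2-N4 is drawn single and N1-N8 is drawn double, and on the right both stand in the new ring.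

Conventions for these notes, so I can find them again: unless something else is named, an energy here is an electronic energy at B3LYP-D3(BJ)/def2-SVP in the gas phase and a barrier is counted from the minimum at the reactant end of the path. Also, charges are IAO charges and bond orders are Wiberg bond orders in the IAO basis. Along the path the bonds change in one stage.

Now the path itself, taken from the reactant end. The part to follow is the stretch in which the bonds change, and the bond to watch there is N7-N8. The point at 26% of the stretch of the path in which the bonds change has an electronic energy at B3LYP-D3(BJ)/def2-SVP in the gas phase of 17.9 kcal/mol above the minimum at the reactant end of the path, with 2.21 Å for N7-N8 (bond order 0.23).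

Where does the transition state lie? The transition state lies at 46% of the stretch of the path in which the bonds change.

How high is the top of the climb? The calculation gives a 19.2 kcal/mol barrier above the minimum at the reactant end of the path, in electronic energy at B3LYP-D3(BJ)/def2-SVP in the gas phase. Beside it stands a 19.0 kcal/mol barrier above the minimum at the reactant end of the path, in electronic energy at ωB97M-V/def2-TZVP//B3LYP-D3(BJ)/def2-SVP in the gas phase.

And how far has N7-N8 come at the transition state? At the transition state the forming bond stands at 35% of its change in bond order; under 40% counts as early and over 60% as late, so it is early; the per cent of the stretch measures something else, the place on the way.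

Back to the length and bond order of N7-N8 on the stretch. The point at 50% of the stretch of the path in which the bonds change has an electronic energy at B3LYP-D3(BJ)/def2-SVP in the gas phase of 19.2 kcal/mol above the minimum at the reactant end of the path, with 1.97 Å for N7-N8 (bond order 0.47). At 50% of that stretch the path is not yet at its end: the energy there lies 19.8 kcal/mol above the minimum at the product end of the path. Last comes a reaction energy of -0.6 kcal/mol between the minima at the two ends of the path, in electronic energy at B3LYP-D3(BJ)/def2-SVP in the gas phase.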